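`C[N:8]([C:3](N)=O)[CH2:7]N`

The ring of reacting atoms at the saddle point has four members, H7, C3, N8 and C7, and the reaction built around it is drawn as `C[N:8]([C:3](N)=O)[CH2:7]N>>C/[N:8]=[CH:7]\N.N[CH:3]=O`. The bonds that change in this step: a carbon-hydrogen bond forms, a carbon-hydrogen bond breaks, a carbon-nitrogen bond breaks and a carbon-nitrogen single bond becomes a double bond; the members of its class, steps that start from one molecule, drawn from two public data sets and recomputed here, share this pattern. The class takes in which changing bonds share an atom and leaves out all else in a structure; in size the members go up to 10 non-hydrogen atoms.

What is the starting molecule? It is a urea with two substituents on one of its nitrogens. The carbonyl carbon C3 carries the oxygen, an unsubstituted amino group and N8.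

What else sits at the reacting atoms? N8 is a tertiary nitrogen, bonded to C3, to C7 and to a methyl group. C7 is a methylene carbon that bears H7, a second hydrogen and an amino group besides N8, so two nitrogens share this one carbon.

Which bonds are lost? The C7-H7 bond breaks, and the N8-C3 bond breaks as well, which cuts the urea apart at N8.

What is new in the two products? The C3-H7 bond forms, and C3 now bears hydrogen, oxygen and the amino group: this product is formamide. The C7-N8 bond rises to a double bond in the other product, a formamidine with its methyl group on N8, and C7 there bears one hydrogen and the amino group.

Measured from the minimum at the reactant end of the path, the two barriers share one level, B3LYP-D3(BJ)/def2-SVP in the gas phase, which also gave geometries and harmonic frequencies; in this class one molecule passes through the saddle point. A barrier with zero-point energy is the electronic barrier plus the change in the energy that vibrations retain at absolute zero. This step's barrier goes from 78.5 kcal/mol in electronic energy to 74.0 kcal/mol with zero-point energy: by -4.5 kcal/mol. The class is counted over 83 steps: their median correction is -4.1 kcal/mol, and four in five of them fall between -5.1 kcal/mol and -3.6 kcal/mol; the step told here lies inside that range. Taking 4.1 kcal/mol off the electronic barrier of each of these steps gave the one with zero-point energy to within 1.0 kcal/mol in at least four cases in five: the margin to keep. Here: 78.5 kcal/mol less 4.1 kcal/mol leaves 74.4 kcal/mol, against 74.0 kcal/mol computed: 0.4 kcal/mol apart, inside the margin.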